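The cyanomethyl member: `C/[CH:9]=[CH:3]/CC#N.N#Cc1cccc([C:1](=[O:4])[O:7][OH:10])c1>>C[C@@H:9]1[C@@H:3](CC#N)[O:10]1.N#Cc1cccc([C:1]([OH:4])=[O:7])c1`. The trifluoromethoxy member: `C/[CH:9]=[CH:3]/OC(F)(F)F.N#Cc1cccc([C:1](=[O:4])[O:7][OH:10])c1>>C[C@H:9]1[C@H:3](OC(F)(F)F)[O:10]1.N#Cc1cccc([C:1]([OH:4])=[O:7])c1`.

The two reactions shown share their class: either one, taken from left to right as drawn, is an epoxidation of an alkene by a peracid (the Prilezhaev reaction).

The single change between the two structures lies on C3, which bears a cyanomethyl group in the cyanomethyl member and a trifluoromethoxy group in the trifluoromethoxy member. The left-hand side of each reaction holds two molecules. One is an alkene with its double bond between C9 and C3, a methyl group on C9 and the varied group on C3. The other is the same peracid in both members, with C1 bonded to O4 by a double bond and to O7 by a single bond, and the chain O7-O10-H10 ending in hydrogen. The right-hand side also holds two molecules: an epoxide, whose three-membered ring consists of C9, C3 and O10, and a carboxylic acid. Three bonds are new on the right-hand side: C9-O10, C3-O10 and H10-O4. Two are gone: O10-H10 and O10-O7. C9-C3 drops to a single bond, C1-O4 drops to a single bond, and O7-C1 rises to a double bond. On both sides the varied group is attached directly to C3, an atom whose bonds change: on the left C3 is an alkene carbon, on the right a ring carbon of the epoxide. In the cyanomethyl member a methylene carbon is the atom bonded to C3, and the cyano group stands on that methylene carbon. In the trifluoromethoxy member an oxygen is the atom bonded to C3, and the trifluoromethyl group stands on that oxygen.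

Neither the level nor the medium changes: each number is a reaction energy at B3LYP-D3(BJ)/def2-SVP in the gas phase; for both members the reaction energy is taken between the separate, relaxed molecules of the two sides, right-hand side less left-hand side; which member has the lower, that is the more negative, reaction energy is said only for differences above 1.0 kcal/mol; the structures of reactants and products were optimised once, at B3LYP-D3(BJ)/def2-SVP, and their harmonic frequencies come from that level too; in the zero-point-corrected energy each molecule's electronic energy is raised by the zero-point energy of its harmonic vibrations.

Taken in electronic energy, the reaction energy is -51.3 kcal/mol in the cyanomethyl member's case and -53.4 kcal/mol in the trifluoromethoxy member's, so that the trifluoromethoxy member lies 2.1 kcal/mol lower.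

The reaction energies in the zero-point-corrected energy are -49.7 kcal/mol (the cyanomethyl member) and -51.8 kcal/mol (the trifluoromethoxy member): a difference of 2.1 kcal/mol, and the trifluoromethoxy member lies lower.

The difference, the trifluoromethoxy member's reaction energy less the cyanomethyl member's, is itself a reaction energy: that of a formal exchange, the trifluoromethoxy member's reaction run forwards and the cyanomethyl member's run backwards.

From electronic energy to the zero-point-corrected energy, +1.6 kcal/mol is the shift of the cyanomethyl member's reaction energy and +1.6 kcal/mol that of the trifluoromethoxy member's: the difference stays at -2.1 kcal/mol, the same to the tenth.

Within the class (570 counted pairs from 412 reactions), the median shift of a reaction energy is 1.5 kcal/mol in size, the median change of a difference 0.1 kcal/mol; eight in ten differences change by 0.2 kcal/mol or less; 314 pairs can be ranked in electronic energy, and in the zero-point-corrected energy the ranking is unchanged in 288, reversed in none and lost, as too close, in 26; this pair was itself counted.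

Looking ahead to the next pair of this class, the difference in electronic energy serves as the estimate in the zero-point-corrected energy, to within 0.2 kcal/mol eight times out of ten; of the 314 ranked pairs the ranking survives in 288; single reaction energies are shifted at least twice as much, 1.5 kcal/mol against 0.1 kcal/mol in the median; the accuracy of the harmonic treatment is not what these counts test.

In this pair the difference is the same to the tenth at both settings, within the rule's 0.2 kcal/mol; in electronic energy as in the zero-point-corrected energy, the lower reaction energy belongs to the trifluoromethoxy member.

How often such an estimate holds was counted on some computed cases of the class; for further cases it may hold less often.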